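Bonds to make and change in `FC(F)(F)c1ccc([N:2]=[N+:3]=[N-:1])cc1.CC[C:6]#[C:9]C>>CC[c:6]1[n:2](-c2ccc(C(F)(F)F)cc2)[n:3][n:1][c:9]1C`: N2-C6 and N1-C9 are the new ones, while N2-N3, N3-N1 and C6-C9 stay in place with a reduced bond order. Nothing on that list breaks outright.

As drawn, from left to right, this step is a 1,3-dipolar cycloaddition of an azide to an alkyne.

Now the partners, atom by atom. The azide is `FC(F)(F)c1ccc([N:2]=[N+:3]=[N-:1])cc1`: a chain of three nitrogens, N2, N3 and N1. N2 is bonded to the benzene ring, N3 carries the formal plus charge, and N1 sits at the free end of the chain with the formal minus charge. N2-N3 and N3-N1 are both drawn as double bonds. The benzene ring carries a trifluoromethyl group para to N2, on the ring carbon opposite the one bonded to N2. The ring is the one group on the azide chain.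

The alkyne is `CC[C:6]#[C:9]C`: C6 and C9 are joined by a triple bond, with an ethyl group on C6 and a methyl group on C9. Neither alkyne carbon has a hydrogen, and the two ends differ in their alkyl group.

The product is `CC[c:6]1[n:2](-c2ccc(C(F)(F)F)cc2)[n:3][n:1][c:9]1C`. N2 is now bonded to C6 and N1 to C9, so the carbon with the ethyl group is the neighbour of the nitrogen with the aryl group, and the carbon with the methyl group is the neighbour of N1. Walking around the product ring gives N2, N3, N1, C9, C6 and back to N2: five atoms, a triazole. N2 keeps the benzene ring, C6 keeps the ethyl group and C9 keeps the methyl group. C6-C9, drawn triple in the alkyne, is now a ring bond, and N2-N3 and N3-N1 are ring bonds as well. The formal charges of the azide are gone: the product is drawn with none.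

At the saddle point the reacting atoms N2, N3, N1, C9 and C6 form a ring of five atoms. The question for this step is where along its path that saddle point lies, and where that places it among the steps of its class.

Energies are electronic, at B3LYP-D3(BJ)/def2-SVP in the gas phase, counted from the complex of the two partners; how far a bond has come means the share made of its change in Wiberg bond order between the path's two ends. The barrier comes to 21.8 kcal/mol, the reaction energy to -60.5 kcal/mol. At the saddle point N2-C6 measures 2.31 Å (bond order 0.23) and N1-C9 measures 2.08 Å (bond order 0.33). The 145 steps of its class, computed alike, have a median of 22% for how far the two forming bonds have come at the saddle point, and eight of ten lie between 21% and 24%; here it is 22% on the mean: this step lies at that median. Up to a reaction energy of -66.6 kcal/mol, their median, these steps make up the more downhill half, with saddle points at a median of 21%; the other half at 22%: within a point of each other: in this class the two halves do not part; this step is of the less downhill half. Three classes computed alike, in the order of their median reaction energies, each with that median and with the median of how far the bonds have come at its saddle points: this step's own class, 145 steps: -66.6 kcal/mol, 22%; 45 steps of the kind a 1,3-dipolar cycloaddition of an azimine to an alkene: -26.9 kcal/mol, 39%; 158 steps of the kind a loss of carbon monoxide from a furan-2,3-dione to an alpha-oxoketene: +18.8 kcal/mol, 69%. Within 2 points of the median of this step's class: there lie eight of ten or more of its steps, and so much a next step of the class has to allow for.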